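Start with what the drawing alone can tell. The diene `FC(F)(F)/[CH:5]=[CH:6]/[CH:7]=[CH2:8]` carries a trifluoromethyl group on C5, while its other end, C8, is a plain methylene. The alkene `CNC(=O)[CH:2]=[CH2:4]` carries an N-methyl amide group on C2, and C4 is its unsubstituted methylene end. The product `CNC(=O)[C@H:2]1[CH2:8][CH:7]=[CH:6][C@@H:5](C(F)(F)F)[CH2:4]1` is a cyclohexene. To reach it, C8-C2 forms and C5-C4 forms, which places the amide-bearing carbon next to the bare end of the diene and the trifluoromethyl-bearing carbon next to the bare end of the alkene. Inside the diene, C8-C7 drops to a single bond and C6-C5 drops to a single bond, while C7-C6 rises to a double bond; in the alkene, C2-C4 drops to a single bond. At the saddle point the reacting atoms form a ring of six atoms, the approach is endo and the diene is s-cis.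

A sceptic now asks what a barrier for this step is worth as a bare figure. At which level were the structures found? What does each other level make of those same structures? How high is the barrier, and by how much does the answer differ once the level is changed? A convention has to be fixed beforehand: unless something else is named, an energy here is an electronic energy at B3LYP-D3(BJ)/def2-SVP in the gas phase, and a barrier is counted from the separated molecules. The saddle point and the minima on both sides were optimised at B3LYP-D3(BJ)/def2-SVP, and each other level is a single point on them.

What does the geometry's own level say about the height? The optimised structures yield a barrier in electronic energy above the separated molecules at B3LYP-D3(BJ)/def2-SVP in the gas phase that comes to 10.2 kcal/mol. Next in line is the related hybrid with the same basis set, where the calculation finds a barrier in electronic energy above the separated molecules at PBE0-D3(BJ)/def2-SVP//B3LYP-D3(BJ)/def2-SVP in the gas phase that comes to 8.6 kcal/mol. Turning to another family, the computed result is a barrier in electronic energy above the separated molecules at M06-2X/6-31G(d)//B3LYP-D3(BJ)/def2-SVP in the gas phase that comes to 12.5 kcal/mol. With a different basis set there is a barrier in electronic energy above the separated molecules at M06-2X/def2-TZVP//B3LYP-D3(BJ)/def2-SVP in the gas phase that comes to 16.6 kcal/mol. The last family contributes a barrier in electronic energy above the separated molecules at ωB97X-D/def2-SVP//B3LYP-D3(BJ)/def2-SVP in the gas phase that comes to 14.2 kcal/mol. Its second basis set gives a barrier in electronic energy above the separated molecules at ωB97X-D/6-311+G(d,p)//B3LYP-D3(BJ)/def2-SVP in the gas phase that comes to 17.6 kcal/mol.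

How much energy separates the two sides of the step? At the geometry's own level the calculation has a -47.8 kcal/mol reaction energy in electronic energy between the separate, relaxed molecules of the two sides at B3LYP-D3(BJ)/def2-SVP in the gas phase.

What remains is the distance of each level from the starting one, in the same order. Set against B3LYP-D3(BJ)/def2-SVP, PBE0-D3(BJ)/def2-SVP//B3LYP-D3(BJ)/def2-SVP lowers the barrier, counted from the separated molecules, by 1.6 kcal/mol, both in electronic energy in the gas phase. Set against B3LYP-D3(BJ)/def2-SVP, M06-2X/6-31G(d)//B3LYP-D3(BJ)/def2-SVP raises the barrier, counted from the separated molecules, by 2.3 kcal/mol, both in electronic energy in the gas phase. Set against B3LYP-D3(BJ)/def2-SVP, M06-2X/def2-TZVP//B3LYP-D3(BJ)/def2-SVP raises the barrier, counted from the separated molecules, by 6.4 kcal/mol, both in electronic energy in the gas phase. Set against B3LYP-D3(BJ)/def2-SVP, ωB97X-D/def2-SVP//B3LYP-D3(BJ)/def2-SVP raises the barrier, counted from the separated molecules, by 4.0 kcal/mol, both in electronic energy in the gas phase. Set against B3LYP-D3(BJ)/def2-SVP, ωB97X-D/6-311+G(d,p)//B3LYP-D3(BJ)/def2-SVP raises the barrier, counted from the separated molecules, by 7.4 kcal/mol, both in electronic energy in the gas phase.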